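Look at what sits around the reacting atoms in this step: `C(C)OC(=O)[C@H:8]1[C@@H](NC(N[C@@:6]1([O:5][C:4](C)=[O:1])C(F)(F)F)=S)c1ccc(cc1)F>>C([C:8]1[C@@H](NC(N[C:6]=1C(F)(F)F)=S)c1ccc(F)cc1)(=O)OCC.[C:4](C)(=[O:5])[OH:1]`. C6 carries the trifluoromethyl group, a ring nitrogen and the acetate, bound through O5. Its neighbour C8 carries H8 and the ethyl ester group. The ring itself has six atoms, with a thiocarbonyl group between its two nitrogens. Which bonds have to change? O1-H8 forms, while C6-O5 and C8-H8 break. On the acetate side, C4-O1 falls to a single bond and O5-C4 turns into a double bond, and in the ring C8-C6 becomes double. Read left to right, the step is a loss of acetic acid from an acetate.

So what would you expect from these structures? The forecaster pictured one concerted act, with O1 plucking H8 from C8 in a cycle as C6-O5 breaks. It assumed that all charge separation must stay within that cycle with no base at hand. The forecaster reasoned that the ring nitrogen should push its lone pair into the breaking carbon-oxygen bond, though the thiocarbonyl group should reduce that donation. It reasoned that H8 should be unusually acidic beside the ester group. The forecaster argued that the conjugated push-pull product should help as well. The trifluoromethyl group should disfavor positive charge on C6. The forecaster judged that these features should lower the barrier on balance. It expected carbon-oxygen cleavage to run ahead of proton transfer, and it thought the acidity of H8 and the trifluoromethyl group should keep that gap moderate.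

Now to the transition state. In the reactant you find C6-O5 of length 1.45 Å at the start of the path and C8-H8 measuring 1.09 Å at the reactant end of the path. At the saddle point the calculation returns O1-H8 measuring 1.25 Å and C6-O5 at 1.95 Å and C8-H8 at 1.37 Å at the saddle. The guess of 2.15 Å for C6-O5 was 0.20 Å too long. The guess of 1.32 Å for C8-H8 came out 0.05 Å too short.

Wiberg bond orders are those of GFN2-xTB. How far have the bonds changed there? Around H8, the calculation returns an O1-H8 bond order of 0.42 at the saddle point and a C8-H8 bond order of 0.40. On the acetate side, the optimised structure has a C4-O1 bond order of 1.42 and an O5-C4 bond order of 1.45. In the ring, you see a C8-C6 bond order of 1.16 beside a C6-O5 bond order of 0.34.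

How high is this saddle point? The neural network potential OrbMol v2 yielded energies and geometries. The potential mimics ωB97M-V/def2-TZVPD. Electronic energies were corrected by a small network trained on similar steps at the potential's target DFT level. The zero is the minimum on the reactant side, with gas-phase free energy (low modes after Grimme, at 298 K and 1 atm). The calculation yields a 30.6 kcal/mol barrier. The blind guess of 34.0 kcal/mol for the barrier came out 3.4 kcal/mol too high. And the products? They come with a -0.7 kcal/mol reaction energy, between the minima at either end, where the products lie together as one complex. The barrier comes from one initial conformer. The thermal terms were taken from the uncorrected potential.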